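`C=CC[N+:7](=[CH2:4])[O-:6].O=C1OC[CH:9]=[CH:1]1>>C=CC[N:7]1[CH2:4][C@@H:1]2C(=O)OC[C@@H:9]2[O:6]1`

`CC[N+:7](=[CH2:4])[O-:6].O=C1OC[CH:9]=[CH:1]1>>CC[N:7]1[CH2:4][C@@H:1]2C(=O)OC[C@@H:9]2[O:6]1`

Each of the two reactions drawn here, read from left to right, is a 1,3-dipolar cycloaddition of a nitrone to an alkene.

The one change between the two drawings is the group on N7: an allyl group in the allyl member, an ethyl group in the ethyl member. Everything else is shared. Each nitrone has N7 carrying the formal plus charge, double-bonded to the methylene carbon C4 and single-bonded to O6, which carries the formal minus charge. The alkene partner is an unsaturated lactone with a five-membered ring. Its double bond C1-C9 lies inside that ring, with C1 attached to the carbonyl carbon and C9 attached to the ring methylene next to the ring oxygen.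

Bond changes, alike for both members: C4-C1 forms and O6-C9 forms. C1-C9 drops to a single bond. C4-N7 drops to a single bond as well, and that is on the very atom bearing the varied group. No bond breaks.

Each product is a bicycle: a new five-membered isoxazolidine ring, with its nitrogen and oxygen bonded to each other, fused to the now saturated lactone. The ring nitrogen keeps the varied group, and the terminal carbon-carbon double bond of the allyl group stands untouched in the allyl member's product.

No structure is optimised anew for either level: the geometries are those of B3LYP-D3(BJ)/def2-SVP; electronic energy and the gas phase hold for every barrier here; two barriers that lie 1.0 kcal/mol or less apart count as too close to call; either member's barrier starts from the separated molecules. The members are compared by their endo transition states, and the exo ones are left out.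

For the allyl member the barrier at M06-2X/def2-TZVP is 7.9 kcal/mol, for the ethyl member it is 9.5 kcal/mol: the two lie 1.6 kcal/mol apart, and the allyl member has the lower barrier.

The allyl member's barrier stands at 7.2 kcal/mol and the ethyl member's at 8.9 kcal/mol at ωB97M-V/def2-TZVP; the gap is 1.7 kcal/mol, and the lower barrier is the allyl member's.

Between M06-2X/def2-TZVP and ωB97M-V/def2-TZVP the two barriers move by -0.7 kcal/mol (the allyl member) and -0.6 kcal/mol (the ethyl member); taken as the ethyl member's barrier less the allyl member's, the gap is +1.6 kcal/mol at M06-2X/def2-TZVP and +1.7 kcal/mol at ωB97M-V/def2-TZVP, a move of 0.1 kcal/mol.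

Over 268 counted pairs, made of 330 reactions of this class, the sizes of the moves have these medians: 0.7 kcal/mol for a barrier, 0.2 kcal/mol for a gap; for eight of ten gaps the move is 0.5 kcal/mol or less; 170 of the pairs have a gap that is called at M06-2X/def2-TZVP: at ωB97M-V/def2-TZVP the order is kept in 159 of these, turned round in none and too close to call in 11; this pair is among those counted.

As for a further pair of this class, carry the gap over from M06-2X/def2-TZVP to ωB97M-V/def2-TZVP unchanged and allow 0.5 kcal/mol, which covers eight cases of ten; against a gap's 0.2 kcal/mol, a barrier's own median move is 0.7 kcal/mol: twice as much or more; these numbers are on the change of level alone, not on how true either level is.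

Here the gap moves by 0.1 kcal/mol and so lies within the 0.5 kcal/mol that eight of ten keep; the order of the two holds, with the allyl member the lower at M06-2X/def2-TZVP as at ωB97M-V/def2-TZVP.

How often such an estimate holds was counted on some computed cases of the class; for further cases it may hold less often.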